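Which groups sit on or next to the reacting atoms? The reaction as drawn is `O=C(C(F)(F)F)/[CH:8]=[CH:6]/[CH2:7][N:9]=[N+:1]=[N-:4]>>O=C(C(F)(F)F)[C@@H:8]([N:4]=[N+:1]=[N-:9])[CH:6]=[CH2:7]`. In the reactant, C8 is one end of the double bond C6-C8 and carries the carbonyl carbon of a trifluoromethyl ketone. At the other end of the three-carbon chain, the methylene carbon C7 stands next to C6 and carries the azide group through N9.

The step drawn here, read from left to right, is a [3,3]-sigmatropic shift of an allylic azide (Winstein rearrangement).

What is each molecule? The reactant is an open-chain azide whose double bond is drawn trans, with the ketone at one end of the chain and the azide at the other. The product is an isomer of it: an azide whose group stands on C8, right beside the ketone carbonyl, with a vinyl group made of C6 and C7 at the end of the chain.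

Which bonds are new on the product side, and which are gone? N4-C8 forms and N9-C7 breaks. C6-C8 drops to a single bond, and C7-C6 rises to a double bond.

Which end of the azide makes the new bond? It is the far end: the formal negative charge stands on N4 in the reactant, and on N9, the atom set free from C7, in the product.

What does the new bond make of C8? C8 is a stereocentre in the product, drawn as a single configuration.

Throughout this class one molecule becomes another; the two reaction energies told here are taken between the reactant and the product, each at its lowest located minimum, as the product side's energy less the reactant side's; the level is B3LYP-D3(BJ)/def2-SVP in the gas phase, for geometries and harmonic frequencies too. This step's reaction energy is 7.1 kcal/mol in electronic energy and 6.8 kcal/mol with zero-point energy: a correction of -0.3 kcal/mol. Every vibration keeps some energy even at absolute zero, its zero-point energy; the number of molecules stays the same, so no free motion is traded for vibration: the correction comes from vibrations that have grown stiffer or softer. Over 14,077 computed steps of every class in which one molecule becomes another (up to 26 non-hydrogen atoms), the corrections centre on a median of 0.0 kcal/mol, with four in five between -0.9 kcal/mol and +1.8 kcal/mol; a step of an unknown class can go by its electronic reaction energy alone, give or take 1.8 kcal/mol. For the 108 steps counted in this class alone the correction has a median of -0.5 kcal/mol and spans -0.9 kcal/mol to -0.3 kcal/mol in four cases of five; the step told here stands at the upper end of that range. On a further step of the class the estimate of the reaction energy with zero-point energy is its electronic reaction energy less 0.5 kcal/mol, give or take 0.4 kcal/mol (how far that range reaches from its median); such a margin covers the correction alone and says nothing of how accurate either reaction energy is. Worked on this step, the rule by the count of molecules keeps 7.1 kcal/mol; computed: 6.8 kcal/mol; 0.3 kcal/mol apart, inside the count's margin of 1.8 kcal/mol. Worked with the class's median, 7.1 kcal/mol less 0.5 kcal/mol comes to 6.6 kcal/mol, 0.2 kcal/mol from the computed 6.8 kcal/mol, inside the class's margin of 0.4 kcal/mol; the nearer estimate is the class's.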